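Notes to self on this one. The forecaster saw only the structures, the bonds that change, the level and the medium; it saw no number of the calculation. The step as drawn: `COC(OC)[C:6]1=[CH:2][C:7](=O)[C@H:3]1F>>COC(OC)/[C:6]([CH:2]=[C:7]=O)=[CH:3]/F`.

The step drawn here, read from left to right, is an electrocyclic ring opening of a cyclobutenone to a vinylketene.

Reading the drawing first. The ring has four atoms: C6, C2, C7 and C3. C7 carries the carbonyl oxygen, C3 carries the fluorine and a hydrogen, and C6 carries the dimethoxymethyl group. C6 and C2 share the ring double bond. Going across to the right-hand side, C7-C3 breaks, C7-C2 rises to a double bond, C6-C3 rises to a double bond, and C2-C6 drops to a single bond. So the ring opens, and C7 ends up with double bonds to C2 and to oxygen.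

From there the forecaster reasoned toward three things. It reasoned that the barrier should stay close to that of the parent cyclobutenone. The fluorine on C3 was thought to rotate outward (a mistake, as the drawn product has it cis to C2, which means inward rotation) and to change the barrier only slightly, and the dimethoxymethyl group on C6 was expected to have a small effect. The forecaster argued that losing a carbon-carbon single bond and forming a ketene of modest stability would leave the step only slightly downhill, so the saddle point should sit near the middle of the path. The forecaster inferred that C7-C3 would be stretched at the saddle point to a length that suits such a central position.

Now the calculation, starting with the energy. What follows is electronic energy with zero-point energy at ωB97M-V/def2-TZVP on geometries from B3LYP-D3(BJ)/def2-SVP in the gas phase wherever nothing else is named, with each barrier counted from the reactant at its lowest located minimum. The climb to the saddle point comes out as a barrier of 35.0 kcal/mol in electronic energy with zero-point energy above the reactant at its lowest located minimum at ωB97M-V/def2-TZVP//B3LYP-D3(BJ)/def2-SVP in the gas phase. The blind forecast of 30.0 kcal/mol for the barrier in electronic energy with zero-point energy above the reactant at its lowest located minimum at ωB97M-V/def2-TZVP//B3LYP-D3(BJ)/def2-SVP in the gas phase was 5.0 kcal/mol too low. Past the saddle point, the calculation has a reaction energy in electronic energy with zero-point energy between the separate, relaxed molecules of the two sides at ωB97M-V/def2-TZVP//B3LYP-D3(BJ)/def2-SVP in the gas phase that comes to -6.1 kcal/mol.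

Next, the breaking bond itself. The path opens with C7-C3 at 1.57 Å at the reactant end of the path and reaches C7-C3 at 2.10 Å at the transition state. The forecast of 2.10 Å for C7-C3 was exactly right, which counts as a hit.

Then the electrons. The bond orders are of Wiberg's kind, in the IAO basis and the charges are IAO charges, at B3LYP-D3(BJ)/def2-SVP. For the carbonyl carbon, the calculation shows a charge of 0.36 e on C7 at the reactant end of the path and a charge of 0.39 e on C7 at the transition state. The fluorine-bearing carbon has a charge of 0.13 e on C3 at the reactant end of the path and a charge of 0.06 e on C3 at the transition state.

On to the four bonds at the saddle point. The breaking bond and its neighbour in the ring show a bond order of 0.42 for C7-C3 and a bond order of 1.34 for C7-C2. The other two have a bond order of 1.29 for C6-C3 and a bond order of 1.40 for C2-C6. C7-C3 has made 57% of its change in bond order. The path has a single stage. As for where the saddle point sits along that path, the blind forecast that the transition state would be central holds: the saddle point is central.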